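The groups flanking the axis open this discussion, first in `[CH2:6]([n:3]1c(c(C)[n:7][c:5]1-[c:4]1[c:8](ccc([cH:1]1)-c1c(cccc1C)C)OC)C)CC`, named case A, then in `C1CC(C)(c2c(C1)[c:14]([c:9]([cH:19]c2)-[c:17]1[c:16](c(C)c[o:10]1)[CH2:15][OH:13])O[CH3:12])C`, named case B. Around C5-C4 of case A, N7 is bare, N3 bears a methylene carbon, C1 bears a hydrogen and C8 bears a methoxy group. Next to the axis of case B, C19 bears a hydrogen, C14 bears a methoxy group, O10 is bare and C16 bears a methylene carbon. The energies and structures rest on OrbMol v2, which is a neural network potential. In both drawings the axis joins a benzene ring to a five-membered aromatic ring, and the benzene flanks carry the same pair of groups. The difference at the moving part lies on the five-membered side: case A has an imidazole whose flanking methylene starts a propyl chain, and case B has a furan whose flanking methylene carries a hydroxyl group. The bare edge presents a ring nitrogen in the imidazole and the ring oxygen in the furan. The step, each time, is a rotation around the bond that joins two aromatic rings, through the plane.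

Beyond the flanks the drawings part further. In case A, methyl groups sit on both remaining imidazole carbons, and the benzene ring holds a phenyl ring at the carbon opposite C8, with a methyl group on each side of that link. In case B, the furan holds a methyl group and a ring hydrogen, and the benzene ring is fused to a saturated six-membered ring with a pair of methyl groups on the carbon attached to the aromatic ring. These molecules differ in more than the groups next to the axis.

Case A comes first. In the flat form of case A N3 lines up with C1, and N7 with C8. The twist of one ring against the other of case A moves from about 60° through 1° at the saddle point to about 90°. Which atoms meet on the edge carrying the propyl chain? On the edge where N3 of case A faces C1, the closest contact at the transition state is H6···H1 at 1.80 Å. The scale is gas-phase electronic energy, from the starting minimum. The passage of case A requires a barrier of 9.5 kcal/mol for case A. A single starting conformer stands behind each barrier. The end of case A lies 1.3 kcal/mol above the start. The potential aims to copy ωB97M-V in def2-TZVPD.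

The furan of case B now takes its turn. At the transition state C14 of case B faces O10 and C19 faces C16. The angle between the two ring planes of case B moves from about 55° through 2° in the transition structure to about 50°. The torsion angle C14-C9-C17-C16 of case B is 177° at the transition state. What does the methoxy group meet at its edge? At the saddle point, where C14 of case B meets O10, H12···O10 is down to 2.51 Å. The hydroxymethyl arm takes part as well, with O13 on C15 and C15 on the furan. Where C19 of case B passes C16, H19···H15 closes to 1.96 Å in the transition structure. A turn about C16-C15 of case B comes with the motion: the dihedral angle C17-C16-C15-O13 of case B measures -73° at the saddle. The calculation assigns a 3.8 kcal/mol barrier for case B. A single way over the top was found in each molecule, and more may exist. The end minus the start of case B is 0.6 kcal/mol, too little to call one the lower. Which passage costs more? The barrier of case A is 5.7 kcal/mol higher than that of case B.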